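Notes to self. Bonds to account for, read off the labels in `C[Si](C)(C)C[C:4]1=[CH:7][C:5](=O)[C:6]1(C)C>>C[Si](C)(C)C[C:4](=[C:6](C)C)[CH:7]=[C:5]=O`. One bond breaks, C5-C6. C5-C7 rises to a double bond, C4-C6 rises to a double bond, and C7-C4 drops to a single bond. No new connection between atoms appears anywhere, so this is a ring opening and nothing else.

Redraw the reactant. It is a four-membered ring, going round C4, C7, C5, C6 and back to C4. C4 and C7 share the ring double bond. C5 is the ketone carbon, with its oxygen double-bonded to it. C6 is the saturated corner and carries two methyl groups. C4 carries the trimethylsilylmethyl group, and C7 carries the one ring hydrogen.

Now walk round the ring. Cut C5-C6 and the ring is gone: the skeleton becomes a chain running C6, C4, C7, C5, oxygen. C6 now has three carbon neighbours, the two methyl carbons and C4, so it needs a double bond, and C4 is the neighbour available. C4 then has its double bond to C6 plus its substituent, so C7-C4 drops to a single bond. C7 has its hydrogen, C4 and C5, so it needs a double bond as well, and C5 is the neighbour that remains. C5 keeps its oxygen, so it carries two double bonds, one to C7 and one to oxygen: that is the ketene end of `C[C:6](C)=[C:4]([CH:7]=[C:5]=O)C[Si](C)(C)C`. At the other end, C6 holds its two methyl groups, and C4 holds C7 and the trimethylsilylmethyl group. The methylene linking silicon to C4 takes no part, since none of its bonds changes. Tally of double bonds as drawn: two in the reactant, three in the product, with the carbon-oxygen one common to both.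

Energies are electronic, at B3LYP-D3(BJ)/def2-SVP; the barrier is counted from the minimum at the reactant end of the path; each number in a solvent rests on single points at the gas-phase geometries and is set against the gas phase; 0.5 kcal/mol or less counts as about the same. The calculation finds a barrier of 28.2 kcal/mol in the gas phase for this ring opening. In acetonitrile the conductor-like model raises the barrier by 2.2 kcal/mol and SMD raises it by 2.2 kcal/mol. In toluene the conductor-like model raises the barrier by 1.2 kcal/mol and SMD raises it by 1.3 kcal/mol. In the conductor-like model the barrier comes out 1.0 kcal/mol higher in acetonitrile than in toluene. The charges are IAO charges. The labelled atoms are C4, C5, C6 and C7, the ring atoms of the reactant as drawn: at them C5-C6 breaks, C5-C7 and C4-C6 rise to double bonds, and C7-C4 drops to a single bond. The labelled atoms bear 0.15 e more charge, whatever its sign, at the transition state than at the reactant end of the path. Take 100 steps computed alike whose labelled atoms bear over 0.10 e more charge, signs aside, at the transition state: acetonitrile in the conductor-like model lowers the barrier in 62 of them, leaves it about the same in 21 and raises it in 17; this step is among the 17 with the higher barrier; in SMD acetonitrile raises this step's barrier.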